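`CO[C:4]1=[N:9][C@H:3](c2ccc(F)cc2)[CH2:7]1`

C7-C3 breaks, and that is the one bond of this step that goes outright; no new connection between atoms forms. C7-C4 rises to a double bond. N9-C3 rises to a double bond. C4-N9 drops to a single bond. Written as one line, the whole change is `CO[C:4]1=[N:9][C@H:3](c2ccc(F)cc2)[CH2:7]1>>CO[C:4](/[N:9]=[CH:3]/c1ccc(F)cc1)=[CH2:7]`.

Now the reactant, `COC1=N[C@H](c2ccc(F)cc2)C1`. It is a four-membered ring of three carbons and one nitrogen, with one double bond in the ring. With labels it is `CO[C:4]1=[N:9][C@H:3](c2ccc(F)cc2)[CH2:7]1`. Going round the ring: C4 carries the methoxy group and is double-bonded to N9. N9 carries neither hydrogen nor any group, and its other neighbour is C3. C3 carries one hydrogen and the para-fluorophenyl group, and it is a stereocentre as drawn. C7 is a methylene with two hydrogens, and it links C3 back to C4. So the methoxy group and the aryl group sit on the two ring atoms that flank N9.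

The product, `C=C(/N=C/c1ccc(F)cc1)OC`, has no four-membered ring left; the only ring in it is the aryl ring. With labels it is `CO[C:4](/[N:9]=[CH:3]/c1ccc(F)cc1)=[CH2:7]`. Reading along the open chain gives C7, C4, N9, C3. C7 stands at one end as a methylene, with its two hydrogens. C4 keeps the methoxy group. N9 stays between C4 and C3, still with no group of its own. C3 keeps its hydrogen and the para-fluorophenyl group, with the fluorine where it was on the phenyl ring. C3 has three neighbours in the product, so the drawn stereocentre is gone. As drawn, C4 and the para-fluorophenyl group lie on opposite sides of the double bond at C3. C7 and C3, neighbours in the ring, end up at the two ends of the chain.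

For this reaction's class there is a card, counted over 41 reactions that we computed ourselves; as drawn, each is a four-electron ring opening of a 1-azetine, and each has a path that joins its two ends; all of them are computed here along the path that forms the new carbon-nitrogen double bond in the (E) form, and start from a 2-methoxy-1-azetine with a group at position 4. A barrier counts from the minimum at the reactant end of the path; all energies are electronic, at ωB97M-V/def2-TZVP//B3LYP-D3(BJ)/def2-SVP in the gas phase. Eight of ten barriers of the card lie between 27.7 kcal/mol and 38.9 kcal/mol; the median is 34.8 kcal/mol. How far such an estimate carries, the members show: left out in turn and given the median of the others, they are missed by 2.9 kcal/mol on the mean; for 54% of them the estimate lies within two kcal/mol. This reaction's own estimate, made without it, is 34.8 kcal/mol. The barrier from the calculation itself is 33.3 kcal/mol. Against the card's middle eight tenths this barrier lies inside the span. The estimate came out 1.5 kcal/mol too high, a miss smaller than the card's mean error of 2.9 kcal/mol. At the saddle point, C7-C3 measures 2.12 Å to 2.17 Å in eight of ten of the card's reactions, 2.16 Å by the card's estimate and 2.16 Å in the calculation. The saddle point is central, judged by how far the bond changes have come.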